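Frontier orbital energies are the entry to this case, once the molecules are named: partner A is `C[Se:5]C1CC1`, which bears Se5, and partner B is `CC(C)[C:7](=[O:2])[O:8][OH:3]`, which bears O2, O3, C7, O8 and H3. Computed levels include the HOMO of partner A at -5.7 eV at B3LYP-D3(BJ)/def2-SVP and the HOMO of partner B at -7.8 eV at B3LYP-D3(BJ)/def2-SVP. Opposite these stand the LUMO of partner A at 0.5 eV at B3LYP-D3(BJ)/def2-SVP and the LUMO of partner B at -0.3 eV at B3LYP-D3(BJ)/def2-SVP. The gap from the HOMO of partner B to the LUMO of partner A at B3LYP-D3(BJ)/def2-SVP, 8.3 eV, is larger than the gap from the HOMO of partner A to the LUMO of partner B at B3LYP-D3(BJ)/def2-SVP, 5.4 eV. Which partner, then, gives electrons once the bonds begin to change?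

The step as drawn is `C[Se:5]C1CC1.CC(C)[C:7](=[O:2])[O:8][OH:3]>>C[Se@@:5](C1CC1)=[O:3].CC(C)[C:7]([OH:2])=[O:8]`. As drawn, from left to right, this step is an oxidation of a selenide to the selenoxide by a peracid. Se5 carries a methyl group and a cyclopropyl group. In partner B, O3 is the terminal oxygen of the peroxide chain, bearing H3 and bound to O8; O8 is bound to C7, which also carries the carbonyl oxygen O2 and an isopropyl group. Se5-O3 must form and O3-O8 must break, while H3 has to pass from O3 to O2, so O3-H3 breaks and H3-O2 forms. How far has each of these four bonds come at the transition state, and in what sequence do they change?

Throughout, bond orders are Wiberg bond orders in the IAO basis and charges are IAO charges, at B3LYP-D3(BJ)/def2-SVP. The path sets out with O3-O8 measuring 1.43 Å at the reactant end of the path. The saddle point, with a single imaginary frequency of 275i cm-1, shows lengths of 2.37 Å for Se5-O3 and 1.75 Å for H3-O2 and 0.99 Å for O3-H3 and 1.74 Å for O3-O8 at the transition state. In terms of progress, Se5-O3 has made 30% of its change in bond order, and O3-O8 has made 38% of its change in bond order. For the hydrogen, H3-O2 has made 10% of its change in bond order, and O3-H3 has made 0% of its change in bond order. The four forming and breaking bonds have made 19% of their change in bond order on average, and the transition state is early. The path runs in one stage. As for the sequence, along the path O3-O8 changes before O3-H3, and along the path Se5-O3 changes before H3-O2. Along the path H3-O2 and O3-H3 change together.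

What moves in the imaginary mode? Of the stretching of the four forming and breaking bonds in the imaginary mode, Se5-O3 makes up 49%, and of the stretching of the four forming and breaking bonds in the imaginary mode, O3-O8 makes up 49%. On the charges, partner A has given up 0.34 e of charge at the transition state, and partner B has taken up 0.34 e of charge at the transition state.

The energetics remain. Unless the sentence names something else, read every energy as electronic energy at ωB97M-V/def2-TZVP on geometries from B3LYP-D3(BJ)/def2-SVP in the gas phase and every barrier as measured from the complex of the two partners. How high is the barrier? The calculation arrives at a barrier that comes to 17.1 kcal/mol in electronic energy above the complex of the two partners at ωB97M-V/def2-TZVP//B3LYP-D3(BJ)/def2-SVP in the gas phase. Where does the step end? The path closes with a reaction energy that comes to -40.9 kcal/mol in electronic energy between the minima at the two ends of the path at ωB97M-V/def2-TZVP//B3LYP-D3(BJ)/def2-SVP in the gas phase.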